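`CC(=O)[CH:4]=[N+:1]=[N-:6].C[C:9](C)=[N:2]C1CC1`

The bonds of this step change within a ring of five reacting atoms: C4, N1, N6, N2 and C9. The reaction as drawn is `CC(=O)[CH:4]=[N+:1]=[N-:6].C[C:9](C)=[N:2]C1CC1>>CC(=O)[C@H:4]1[N:1]=[N:6][N:2](C2CC2)[C:9]1(C)C`. The step drawn here, read from left to right, is a 1,3-dipolar cycloaddition of a diazo compound to an imine. Partner A is `CC(=O)[CH:4]=[N+:1]=[N-:6]`, which bears N1, C4 and N6, and partner B is `C[C:9](C)=[N:2]C1CC1`, which bears N2 and C9.

Reading the two sides of the drawing, two bonds form, C4-C9 and N6-N2, and each joins one partner to the other. C4-N1 drops to a single bond, and so does C9-N2. In partner A, C4 carries a hydrogen and a carbonyl group with its methyl, N1 bears the formal positive charge, and N6 is the terminal nitrogen with the formal negative charge. In partner B, C9 carries two methyl groups and N2 carries the cyclopropyl ring. The drawing leaves several matters open. How long are the new bonds at the transition state, and where between the two ends of the path does that point lie? Which way does electron density pass between the partners? What does it cost to bend each partner into shape, and how high is the barrier?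

The optimised saddle point has a single imaginary frequency of 436i cm-1, and the path runs in one stage. In it, the carbonyl group on C4 is s-trans, its oxygen on the side of its bond to C4 away from the double bond C4-N1. The forming bonds measure 2.10 Å for C4-C9 and 2.04 Å for N6-N2 at the transition state; the product has C4-C9 at 1.55 Å at the product end of the path and N6-N2 at 1.36 Å.

For what comes next, by bond order is meant the Wiberg bond order in the IAO basis, by charge the IAO charge, at B3LYP-D3(BJ)/def2-SVP. How far has each new bond come? The bond order of C4-C9 at the transition state, 0.44, and that of N6-N2, 0.41, are about the same. Inside the partners, the same structure has C4-N1 with a bond order of 1.12 at the transition state, C9-N2 with a bond order of 1.41 and N1-N6 with a bond order of 2.28. On the scale of each bond's own change, C4-C9 has covered 46% of the way to its product bond order, and N6-N2 has covered 35% of the way to its product bond order. The two forming bonds have made 40% of their change in bond order on average, and the calculation assigns a synchronicity of 0.87 at the transition state. This is a central transition state.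

Which way does electron density pass? The saddle point carries a net charge of 0.02 e on partner A at the transition state and a net charge of -0.02 e on partner B at the transition state. Between the separated partners, the gap from the HOMO of partner A to the LUMO of partner B at B3LYP-D3(BJ)/def2-SVP, 7.1 eV, is larger than the gap from the HOMO of partner B to the LUMO of partner A at B3LYP-D3(BJ)/def2-SVP, 4.3 eV.

The question of cost needs a convention: unless the sentence names something else, read every energy as electronic energy at ωB97M-V/def2-TZVP on geometries from B3LYP-D3(BJ)/def2-SVP in the gas phase and every barrier as measured from the complex of the two partners. What does the bending of each partner take? The electronic distortion energy of partner A at B3LYP-D3(BJ)/def2-SVP in the gas phase, 31.0 kcal/mol, is larger than that of partner B, 14.4 kcal/mol. Against this stands the attraction of the bent partners, and the 31.0 kcal/mol of electronic energy to distort partner A, the 14.4 kcal/mol of electronic energy to distort partner B and the electronic interaction energy of -23.5 kcal/mol between them add up to the barrier of 21.9 kcal/mol in electronic energy above the separated molecules at B3LYP-D3(BJ)/def2-SVP in the gas phase.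

How high is the step itself? The calculation gives a barrier of 32.4 kcal/mol in electronic energy above the complex of the two partners at ωB97M-V/def2-TZVP//B3LYP-D3(BJ)/def2-SVP in the gas phase. Where does it end? The path closes with a reaction energy of -14.4 kcal/mol in electronic energy between the minima at the two ends of the path at ωB97M-V/def2-TZVP//B3LYP-D3(BJ)/def2-SVP in the gas phase.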